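`N#C/[CH:5]=[CH:8]\[CH:9]=[CH:7]/[CH:6]=[CH2:4]>>N#C[C@@H:5]1[CH2:4][CH:6]=[CH:7][CH:9]=[CH:8]1`

`c1ccc(/[CH:5]=[CH:8]\[CH:9]=[CH:7]/[CH:6]=[CH2:4])cc1>>c1ccc([C@@H:5]2[CH2:4][CH:6]=[CH:7][CH:9]=[CH:8]2)cc1`

The two reactions shown share their class: either one, taken from left to right as drawn, is a 6 pi electrocyclic ring closure.

Common to the cyano member and the phenyl member is the reacting skeleton: on the left-hand side, a chain of six carbon atoms in the order C4, C6, C7, C9, C8, C5, with double bonds at C4-C6, C7-C9 and C8-C5. C4 is a methylene end, and C5, the other end, carries one hydrogen and the varied group. The right-hand side of each reaction is a six-membered carbon ring with two double bonds. The new bond is C4-C5, and it closes that ring. C4-C6, C7-C9 and C8-C5 each drop to a single bond, while C6-C7 and C9-C8 each rise to a double bond. No connection between atoms is lost. The one group that is changed is the group on C5: a cyano group, bonded through its carbon atom, in the cyano member, and a phenyl ring, bonded through one of its ring carbons, in the phenyl member. On the left-hand side this group stands on a doubly bonded chain end. On the right-hand side it stands on a ring carbon that holds one hydrogen and single bonds to C4 and C8. On both sides, then, the group sits directly on an atom whose bonds change.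

What is compared throughout is the electronic reaction energy at B3LYP-D3(BJ)/def2-SVP; the four numbers rest on the structures optimised in the gas phase; lower means more negative or less positive, and a lower member is named only where the two differ by more than 1.0 kcal/mol; one definition serves both members: right-hand side less left-hand side, taken between the reactant and the product, each at its lowest located minimum.

For the reaction energy in the gas phase the calculation returns -11.0 kcal/mol for the cyano member and -13.0 kcal/mol for the phenyl member; the difference comes to 2.0 kcal/mol, and the lower value belongs to the phenyl member.

In a conductor-like polarizable continuum model of acetonitrile the reaction energy of the cyano member is -10.3 kcal/mol and that of the phenyl member -12.3 kcal/mol; the two differ by 2.0 kcal/mol, with the phenyl member the lower.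

Run the phenyl member's reaction forwards and the cyano member's backwards, on paper: the energy of that exchange is the phenyl member's reaction energy less the cyano member's.

The cyano member's reaction energy shifts by +0.7 kcal/mol between the gas phase and the conductor-like model of acetonitrile; the phenyl member's shifts by +0.7 kcal/mol: the difference stays at -2.0 kcal/mol, the same to the tenth.

From 88 reactions of this class 108 pairs were formed and counted: the median sizes are 0.4 kcal/mol for the shift of a reaction energy and 0.2 kcal/mol for the change of a difference; in eight pairs out of ten the change stays at 0.6 kcal/mol or less; a lower member is named in the gas phase in 81 pairs; in the conductor-like model of acetonitrile that member stays lower in 73, gives way in none, and the call is too close in 8; this pair was itself counted.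

If a further pair from the class is to be judged, estimate the difference in the conductor-like model of acetonitrile by the one in the gas phase; eight times out of ten the two lie within 0.6 kcal/mol; in 73 of the 81 ranked pairs the lower member stays the same; one reaction energy alone shifts by 0.4 kcal/mol in the median, at least double the 0.2 kcal/mol of a difference; the counts compare one setting with the other and give no verdict on the continuum model.

In this pair the difference is the same to the tenth at both settings, within the rule's 0.6 kcal/mol; the phenyl member stays the lower member, in the gas phase and in the conductor-like model of acetonitrile.

How often such an estimate holds was counted on some computed cases of the class; for further cases it may hold less often.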